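`C/[C:5](c1ccc(Cl)cc1)=[S+:4]\[O-:2].N#C[C:1]#[C:9]C#N`

Two bonds have to be made in this case, C5-C1 and O2-C9, and you can find both in the reaction as drawn: `C/[C:5](c1ccc(Cl)cc1)=[S+:4]\[O-:2].N#C[C:1]#[C:9]C#N>>C[C@@:5]1(c2ccc(Cl)cc2)[S:4][O:2][C:9](C#N)=[C:1]1C#N`. Nothing has to break outright. C5-S4 drops to a single bond, and C1-C9 goes from triple on the left to double on the right.

What do you do with a drawing like this? You read it atom by atom. Take the left-hand molecule. C5 carries a methyl group and a chlorophenyl group and is double-bonded to S4. S4 has the formal plus charge, and O2, bonded to S4, has the formal minus charge. In the other molecule, C1 and C9 are joined by the triple bond, and each of them carries a cyano group. So C5 and O2 of the one molecule end up bonded to C1 and C9 of the other, in that pairing.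

Now the right-hand side. The product is a ring of five atoms. Walk around it and you meet C5, S4, O2, C9, C1, and then C5 again. The formal charges are gone, and C5 now has four different neighbours: the methyl group, the chlorophenyl group, S4 and C1.

As drawn, from left to right, this step is a 1,3-dipolar cycloaddition of a sulfine (a thiocarbonyl oxide) to an alkyne.

You need one convention for the numbers: energies are given in electronic energy at B3LYP-D3(BJ)/def2-SVP in the gas phase, unless something else is named, and a barrier is counted from the complex of the two partners. For the bonds, by bond order is meant the Wiberg bond order in the IAO basis. The path has a single stage.

Now follow the path from the reactant end, and keep your eye on C5-C1 and O2-C9: at 25% of the stretch of the path in which the bonds change the electronic energy at B3LYP-D3(BJ)/def2-SVP in the gas phase is 13.4 kcal/mol above the complex of the two partners, with C5-C1 at 2.59 Å (bond order 0.12), O2-C9 at 2.04 Å (0.26).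

Where does the transition state lie? The transition state lies at 37% of the stretch of the path in which the bonds change.

How high does it stand? The calculation finds a barrier of 15.1 kcal/mol in electronic energy above the complex of the two partners at B3LYP-D3(BJ)/def2-SVP in the gas phase. Right beside it stands a barrier of 20.8 kcal/mol in electronic energy above the complex of the two partners at ωB97M-V/def2-TZVP//B3LYP-D3(BJ)/def2-SVP in the gas phase.

How far have the two forming bonds come at the transition state? The two forming bonds have made 30% of their change in bond order at the transition state, on average: by that measure (under 40% early, over 60% late) it is early; where it lies on the way, in per cent of the stretch, is another measure.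

Look once again at the same two pairs of atoms, C5 with C1 and O2 with C9: at 50% of the stretch of the path in which the bonds change the electronic energy at B3LYP-D3(BJ)/def2-SVP in the gas phase is 11.1 kcal/mol above the complex of the two partners, with C5-C1 at 2.37 Å (bond order 0.35), O2-C9 at 1.64 Å (0.71).

And remember, the point at 50% of that stretch is not the path's end: its energy stands 56.2 kcal/mol above the minimum at the product end of the path. In the calculation the step has a reaction energy in electronic energy between the minima at the two ends of the path at B3LYP-D3(BJ)/def2-SVP in the gas phase that comes to -45.1 kcal/mol.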